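`COC(=O)C[C:8]#[N+:2][S-:7].c1csc([CH:1]=[CH2:5])n1>>COC(=O)C[C:8]1=[N:2][S:7][C@H:1](c2nccs2)[CH2:5]1`

`COC(=O)C[C:8]#[N+:2][S-:7].C[CH:1]=[CH2:5]>>COC(=O)C[C:8]1=[N:2][S:7][C@H:1](C)[CH2:5]1`

Each of the two reactions drawn here, read from left to right, is a 1,3-dipolar cycloaddition of a nitrile sulfide to an alkene.

What stays the same: the dipole. Both reactions use one nitrile sulfide, a chain of C8, N2 and S7, with C8 triple-bonded to N2, a formal plus on N2 and a formal minus on S7. C8 also carries a methylene carbon, and that methylene leads on to a methyl ester, which takes no part in the bond changes. The other molecule is an alkene with C1 double-bonded to C5. C5 is the bare methylene end; C1 bears one hydrogen and a substituent.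

The bond changes are the same in both: two bonds form, C8-C5 and S7-C1, and none is drawn as breaking. C5-C1 drops to a single bond. C8-N2 is drawn triple on the left and double on the right.

The one change is the group on C1. In the thiazol-2-yl member it is a five-membered thiazole ring, joined through the carbon that lies between its sulfur and its nitrogen. In the methyl member it is a methyl group, so the alkene is propene. In each case the group sits directly on an atom that gains a bond.

Each product is a five-membered ring of one sulfur, one nitrogen and three carbons. Going round it as drawn: C8, N2, S7, C1, C5. C1 is a stereocentre bearing the varied group, and the ester chain stays on C8.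

The energies at both levels rest on the geometries optimised at B3LYP-D3(BJ)/def2-SVP; two barriers that lie 1.0 kcal/mol or less apart count as too close to call; for either member a barrier is the height above the separated molecules; the barriers are told in electronic energy, in the gas phase.

For the thiazol-2-yl member the barrier at M06-2X/def2-TZVP is 7.5 kcal/mol, for the methyl member it is 10.3 kcal/mol, a gap of 2.8 kcal/mol with the thiazol-2-yl member as the lower.

At ωB97M-V/def2-TZVP one finds a barrier of 6.2 kcal/mol for the thiazol-2-yl member and of 9.2 kcal/mol for the methyl member: the thiazol-2-yl member has the lower one, by 3.0 kcal/mol.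

Between M06-2X/def2-TZVP and ωB97M-V/def2-TZVP the two barriers move by -1.3 kcal/mol (the thiazol-2-yl member) and -1.1 kcal/mol (the methyl member); taken as the methyl member's barrier less the thiazol-2-yl member's, the gap is +2.8 kcal/mol at M06-2X/def2-TZVP and +3.0 kcal/mol at ωB97M-V/def2-TZVP, a move of 0.2 kcal/mol.

Across 1,039 counted pairs of 586 reactions in this class, by size, the median move is 1.3 kcal/mol for a barrier and 0.3 kcal/mol for a gap, and eight gaps of ten move by 0.5 kcal/mol or less; the order that is called at M06-2X/def2-TZVP, in 696 pairs, stands at ωB97M-V/def2-TZVP in 641, is turned round in none and is too close to call in 55; this pair is among those counted.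

Should a further pair of this class come up, the gap at ωB97M-V/def2-TZVP is estimated as the gap at M06-2X/def2-TZVP, plus or minus 0.5 kcal/mol in eight cases of ten; a single barrier is another matter: its median move, 1.3 kcal/mol, is at least twice the gap's, 0.3 kcal/mol; these numbers are on the change of level alone, not on how true either level is.

Worked on this pair: a move of 0.2 kcal/mol, within the 0.5 kcal/mol that eight of ten keep; and the order stands: the lower barrier is the thiazol-2-yl member's at M06-2X/def2-TZVP and at ωB97M-V/def2-TZVP.

How often such an estimate holds was counted on some computed cases of the class; for further cases it may hold less often.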